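The step is drawn as `COC(=O)CC[C:1](=[O:6])[CH2:2][SiH3:4]>>COC(=O)CC[C:1]([O:6][SiH3:4])=[CH2:2]`. Start at the reacting atoms and read what sits on them. C1 is a ketone carbon: it carries O6 as its carbonyl oxygen, C2 on one side and a chain of two methylene groups on the other. That chain ends in a methyl ester group, so two methylene groups lie between C1 and the ester carbonyl carbon. C2 is a methylene carbon with two hydrogens, and its remaining bond goes to Si4. Beside C2, Si4 carries three hydrogens, so the silyl group is the parent one, with hydrogen as its only other substituent.

The step drawn here, read from left to right, is a 1,3-shift of a silyl group from carbon to oxygen.

Read from the labels, the reactant is a ketone with the silyl group on the carbon next to its carbonyl group, and the product is a silyl enol ether. One bond forms and one breaks, both at silicon: Si4-O6 forms and Si4-C2 breaks. The two bonds of the carbon and oxygen framework answer in the drawing: C1-O6 drops to a single bond, and C2-C1 rises to a double bond. Si4 starts on C2 and ends on O6, and C1 stands between those two atoms in the chain of bonds. On the product side O6 carries Si4 and C1. C2 has become a terminal methylene end with its two hydrogens, and C1 is the inner alkene carbon, bearing O6 and the chain that ends in the ester group. The remaining atoms keep their places: the two methylene groups of the chain, the methyl ester group, the three hydrogens on Si4 and the two on C2 stand alike on both sides of the arrow. The ester group lies outside the labelled set of reacting atoms, and its bonds are drawn alike on both sides. The same atoms stand on both sides, so the two structures are isomers.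

Counted from the minimum at the reactant end of the path, the energies are electronic, at B3LYP-D3(BJ)/def2-SVP in the gas phase; how far a bond has come is measured by the share made of its change in Wiberg bond order from end to end of the path. The step has a barrier of 32.2 kcal/mol and a reaction energy of -3.9 kcal/mol. The saddle point in numbers: Si4-O6 1.93 Å (bond order 0.45) and Si4-C2 2.26 Å (bond order 0.41). 56%: so far, on the mean, the two forming and breaking bonds have come at the saddle point; over 171 steps of the class, computed alike, the median is 54%, and the middle eight tenths run from 52% to 55%: this step lies at the upper edge of that span, within a point of its end. Cut in two at their median reaction energy, -7.8 kcal/mol, these steps part so: the more downhill half has its saddle points at a median of 53%, the other half at 55%: in this class the bonds have come less far at the saddle points of the more downhill steps; this step is of the less downhill half. Three classes, computed alike and ordered by their median reaction energies, each with that median and, behind it, the median of how far the bonds have come at its saddle points: a diimide reduction of an alkyne, 76 steps: -89.2 kcal/mol, 16%; a loss of carbon dioxide from a beta-lactone ([2+2] cycloreversion to an alkene), 170 steps: -14.9 kcal/mol, 59%; this step's class, 171 steps: -7.8 kcal/mol, 54%. On a next step of this step's class allow for 2 points to either side of the class's median: eight of ten or more of its steps lie within that; less far the more downhill that next step is.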